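When `[CH2-]/[N+](C)=C\C(C)C` meets `CC#CBr`, which carbon of the triple bond joins which end, and how high is the barrier each way?

Let us take it slowly, beginning with what the two paths share. Both start from these same two molecules. In the labelled form, `CC(C)/[CH:7]=[N+:6](/C)[CH2-:1]`, C7 carries the isopropyl group and a double bond to the positively charged N6, while C1 is the methylene end with the formal negative charge. In `C[C:4]#[C:9]Br`, the triple bond joins C4, which carries the methyl group, to C9, which carries the bromine.

The paths differ in the pairing. The bromo-bearing carbon at substituted carbon path is drawn as `CC(C)/[CH:7]=[N+:6](/C)[CH2-:1].C[C:4]#[C:9]Br>>CC(C)[C@H:7]1[N:6](C)[CH2:1][C:4](C)=[C:9]1Br`. Here C7-C9 forms and C1-C4 forms, and the product is `CC1=C(Br)[C@@H](C(C)C)N(C)C1`, with the bromine-bearing carbon joined to the ring carbon that holds the isopropyl group. The bromo-bearing carbon at unsubstituted carbon path swaps the partners, as `CC(C)/[CH:7]=[N+:6](/C)[CH2-:1].C[C:4]#[C:9]Br>>CC(C)[C@H:7]1[N:6](C)[CH2:1][C:9](Br)=[C:4]1C`. Now C7-C4 forms and C1-C9 forms, giving `C[C:4]1=[C:9](Br)[CH2:1][N:6](C)[C@@H:7]1C(C)C`, with the bromine-bearing carbon joined to the methylene carbon C1. Each product has a five-membered ring holding N6, and in each C7-N6 drops to a single bond, while C4 and C9 keep a double bond between them.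

That leaves three open questions. How far have the new bonds come at each transition state? Do the two new bonds of a path keep pace with each other? How high is each barrier?

We need one convention for the first two: bond orders are Wiberg bond orders in the IAO basis and charges are IAO charges, at B3LYP-D3(BJ)/def2-SVP.

Follow the bromo-bearing carbon at substituted carbon path to its transition state, where C7, N6, C1, C4 and C9 form a ring of five atoms. On average the two forming bonds stand at 16% of their change in bond order at the transition state of the bromo-bearing carbon at substituted carbon path. Which of its two new bonds has come further? C7-C9 and C1-C4 are about equally far along at the transition state of the bromo-bearing carbon at substituted carbon path.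

Now take the other pairing, again with a ring of five reacting atoms at the transition state. On average the two forming bonds stand at 16% of their change in bond order at the transition state of the bromo-bearing carbon at unsubstituted carbon path. And its two new bonds? At the transition state of the bromo-bearing carbon at unsubstituted carbon path, C1-C9 and C7-C4 are about equally far along.

Energies come next, and they share one convention: the setting, unless another is named: electronic energy, ωB97M-V/def2-TZVP//B3LYP-D3(BJ)/def2-SVP, the gas phase, with a barrier measured from the separated molecules.

How high is each barrier? The barrier in electronic energy above the separated molecules at ωB97M-V/def2-TZVP//B3LYP-D3(BJ)/def2-SVP in the gas phase on the bromo-bearing carbon at substituted carbon path, 1.0 kcal/mol, and that on the bromo-bearing carbon at unsubstituted carbon path, 1.8 kcal/mol, are about the same. Expressed as a single gap, the barrier in electronic energy above the separated molecules at ωB97M-V/def2-TZVP//B3LYP-D3(BJ)/def2-SVP in the gas phase of the bromo-bearing carbon at unsubstituted carbon path and that of the bromo-bearing carbon at substituted carbon path lie 0.8 kcal/mol apart, which counts as about the same. What of the choice between the two orientations? The bromo-bearing carbon at substituted carbon path and the bromo-bearing carbon at unsubstituted carbon path lie too close to name a winner.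

The products deserve a look as well, as both hold the same ring and the same atoms. For these two, the reaction energy in electronic energy between the separate, relaxed molecules of the two sides at ωB97M-V/def2-TZVP//B3LYP-D3(BJ)/def2-SVP in the gas phase on the bromo-bearing carbon at substituted carbon path, -94.3 kcal/mol, and that on the bromo-bearing carbon at unsubstituted carbon path, -94.0 kcal/mol, are about the same.

What, then, sets the two transition states apart? Start with their place along the path: the transition state is early in both paths. Next comes the balance between the two new bonds, where the synchronicity at the transition state of the bromo-bearing carbon at unsubstituted carbon path, 0.87, is smaller than that at the transition state of the bromo-bearing carbon at substituted carbon path, 0.97.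

The charges on the two carbons of the old triple bond are worth setting side by side. One transition state carries a charge of -0.25 e on C9 at the transition state of the bromo-bearing carbon at substituted carbon path and a charge of -0.07 e on C4. The other carries a charge of -0.23 e on C9 at the transition state of the bromo-bearing carbon at unsubstituted carbon path and a charge of -0.08 e on C4.

The ends of `[CH2-:1]/[N+:6](C)=[CH:7]\C(C)C` can be read the same way. The calculation has a charge of -0.13 e on C7 at the transition state of the bromo-bearing carbon at substituted carbon path and a charge of -0.34 e on C1. Its partner structure shows a charge of -0.15 e on C7 at the transition state of the bromo-bearing carbon at unsubstituted carbon path and a charge of -0.32 e on C1.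

The same two transition states also come with a second pair of barriers, for you to set beside the gap above: the barrier in electronic energy above the separated molecules at B3LYP-D3(BJ)/def2-SVP in the gas phase on the bromo-bearing carbon at substituted carbon path, -2.1 kcal/mol, and that on the bromo-bearing carbon at unsubstituted carbon path, -1.3 kcal/mol, are about the same.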